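Two bonds have to be made in `CC(C)[C:5]#[N+:3][C-:4](C)C.COC(=O)[C:7]#[N:1]>>COC(=O)[C:7]1=[N:1][C:4](C)(C)[N:3]=[C:5]1C(C)C`: C5-C7 and C4-N1. As drawn, no bond has to be broken. C7-N1 is a triple bond in the cyano group on the left and a double bond in the ring on the right, and C5-N3 likewise drops from a triple to a double bond.

As drawn, from left to right, this step is a 1,3-dipolar cycloaddition of a nitrile ylide to a cyano group.

Take the molecule with the formal charges first. N3 stands between C5 and C4 and bears the formal positive charge. C4 bears the formal negative charge and two methyl groups, and C5 carries the isopropyl group. In the other molecule, C7 is joined to N1 and to the carbonyl carbon of the ester group, and a methoxy group completes the ester. N1 carries no substituent. Both new bonds run between the two molecules, so the atoms of the cyano group come to bridge the two ends of the first molecule. The drawn product holds a five-membered ring, with the ester group and the isopropyl group on neighbouring ring carbons and the two methyl groups on the ring carbon between the two ring nitrogens.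

From here on the path itself is the subject. Unless the sentence names something else, read every energy as electronic energy at B3LYP-D3(BJ)/def2-SVP in the gas phase and every barrier as measured from the complex of the two partners. By bond order is meant the Wiberg bond order in the IAO basis.

How far does C5 stand from C7, and C4 from N1, near the start of the stretch in which the bonds change? 3% of the way along the stretch of the path in which the bonds change, the electronic energy at B3LYP-D3(BJ)/def2-SVP in the gas phase lies 1.8 kcal/mol above the complex of the two partners; C5-C7 measures 2.54 Å (bond order 0.10), C4-N1 measures 2.67 Å (0.07).

Where does the transition state lie? 28% of the stretch of the path in which the bonds change lies before the transition state.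

How far have the two forming bonds come there, counted by bond order? The two forming bonds have made 17% of their change in bond order at the transition state, on average: by that measure (under 40% early, over 60% late) it is early; where it lies on the way, in per cent of the stretch, is another measure.

How high is the transition state? The calculation puts the climb at a barrier of 3.1 kcal/mol at B3LYP-D3(BJ)/def2-SVP in the gas phase, in electronic energy, above the complex of the two partners, beside a barrier of 3.8 kcal/mol at ωB97M-V/def2-TZVP//B3LYP-D3(BJ)/def2-SVP in the gas phase, in electronic energy, above the complex of the two partners.

Beyond the transition state, the atoms to look at are again C5, C7, C4 and N1. What separates them there? 51% of the way along the stretch of the path in which the bonds change, the electronic energy at B3LYP-D3(BJ)/def2-SVP in the gas phase lies 0.9 kcal/mol below the complex of the two partners; C5-C7 measures 2.01 Å (bond order 0.49), C4-N1 measures 2.23 Å (0.36). The path goes on beyond the point at 51% of that stretch: the energy there is still 56.0 kcal/mol above the minimum at the product end of the path. The calculation finds a reaction energy of -56.9 kcal/mol at B3LYP-D3(BJ)/def2-SVP in the gas phase, in electronic energy, between the minima at the two ends of the path.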